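Start with what sits on the reacting atoms in `[CH:2]#[N+:9][S-:3].C[C:1](C)=[CH:7]C=O>>C[C:1]1(C)[S:3][N:9]=[CH:2][C@H:7]1C=O`. You see two methyl groups on C1 and the aldehyde group on C7, and these two carbons share the double bond. On the other partner, C2 bears one hydrogen and is triple-bonded to N9, and S3 stands on N9 with the negative charge. Which bonds must change? C2-C7 forms, S3-C1 forms, C7-C1 drops to a single bond, and C2-N9 drops to a double bond. The product is a five-membered ring. The step drawn here, read from left to right, is a 1,3-dipolar cycloaddition of a nitrile sulfide to an alkene.

What should the structures alone lead you to expect? The forecaster reasoned that S3 should act as the nucleophilic end and C1 as the electrophilic carbon of the enal. The forecaster judged that the aldehyde group should lower the empty orbital of the alkene. It expected the two methyl groups on C1 to undo part of that help. The forecaster argued that the high energy of the dipole should ease the climb. It reasoned that the two new sigma bonds should be worth more than the two pi bonds and the conjugation they replace, and that the reaction should be strongly exothermic.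

So how high is the climb? The level is ωB97M-V/def2-TZVP//B3LYP-D3(BJ)/def2-SVP in the gas phase and the energies are given in electronic energy, unless something else is named; a barrier is counted from the separated molecules. The calculation gives a 7.4 kcal/mol barrier in electronic energy above the separated molecules at ωB97M-V/def2-TZVP//B3LYP-D3(BJ)/def2-SVP in the gas phase. The blind forecast of 14.0 kcal/mol for the barrier in electronic energy above the separated molecules at ωB97M-V/def2-TZVP//B3LYP-D3(BJ)/def2-SVP in the gas phase lies 6.6 kcal/mol over the calculated value.

Now walk along the kinds of energy with me. Next comes an 8.7 kcal/mol barrier in electronic energy with zero-point energy above the separated molecules at ωB97M-V/def2-TZVP//B3LYP-D3(BJ)/def2-SVP in the gas phase. The enthalpy of activation is the heat content of the saddle point minus that of the separated molecules at constant pressure. For this step you find a 7.9 kcal/mol barrier in enthalpy above the separated molecules at ωB97M-V/def2-TZVP//B3LYP-D3(BJ)/def2-SVP in the gas phase. Going from electronic energy to enthalpy at B3LYP-D3(BJ)/def2-SVP in the gas phase moves the barrier, counted from the separated molecules, by 0.4 kcal/mol, which counts as about the same.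

And free energy? Here you arrive at a 20.0 kcal/mol barrier in free energy (harmonic, 1 atm) above the separated molecules at ωB97M-V/def2-TZVP//B3LYP-D3(BJ)/def2-SVP in the gas phase. Going from electronic energy to free energy (harmonic, 1 atm) at B3LYP-D3(BJ)/def2-SVP in the gas phase raises the barrier, counted from the separated molecules, by 12.6 kcal/mol. Treat the low modes separately and you have a 20.3 kcal/mol barrier in free energy (low modes after Grimme, 1 atm) above the separated molecules at ωB97M-V/def2-TZVP//B3LYP-D3(BJ)/def2-SVP in the gas phase. Change the standard state and you reach an 18.2 kcal/mol barrier in free energy (harmonic, 1 M) above the separated molecules at ωB97M-V/def2-TZVP//B3LYP-D3(BJ)/def2-SVP in the gas phase. With both changes in place, the step stands at an 18.4 kcal/mol barrier in free energy (low modes after Grimme, 1 M) above the separated molecules at ωB97M-V/def2-TZVP//B3LYP-D3(BJ)/def2-SVP in the gas phase.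

Where does the step lead? The step has a reaction energy in electronic energy between the separate, relaxed molecules of the two sides at ωB97M-V/def2-TZVP//B3LYP-D3(BJ)/def2-SVP in the gas phase that comes to -47.6 kcal/mol. The blind forecast of -44.0 kcal/mol for the reaction energy in electronic energy between the separate, relaxed molecules of the two sides at ωB97M-V/def2-TZVP//B3LYP-D3(BJ)/def2-SVP in the gas phase lies 3.6 kcal/mol over the calculated value. The path has a reaction energy in electronic energy between the minima at the two ends of the path at ωB97M-V/def2-TZVP//B3LYP-D3(BJ)/def2-SVP in the gas phase that comes to -38.9 kcal/mol. The path also shows a reaction energy in electronic energy between the minima at the two ends of the path at B3LYP-D3(BJ)/def2-SVP in the gas phase that comes to -29.0 kcal/mol.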